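Reading this as a bench chemist, I start with what the forecaster had in hand: the drawn structures, the list of bonds that change, the level and the medium. Hidden from it were every energy, distance and bond order of the calculation. The drawing is `O=[CH:3][CH:7]=[C:1](O)O>>O=[C:3]=[CH:7][CH:1](O)O`.

On the left, H3 sits on C3, the aldehyde carbon, and C1 carries two hydroxyl groups. C7 stands between those two carbons. On the right, the former H3 sits on C1, and C3 is double-bonded to both its oxygen and C7. So C1-H3 forms and C3-H3 breaks, while C3-C7 rises to a double bond and C1-C7 drops to a single bond. The reacting atoms C1, C7, C3 and H3 make a ring of four atoms at the transition state.

The forecaster reasoned that the hydrogen would have to pass over C7 in a tight four-membered arrangement. It argued that the hydrogen could not bond well to both end carbons at once because the orbital phases of the three-carbon unit would not match. The forecaster concluded that this forbidden arrangement would put the barrier above that of a normal pericyclic step. The forecaster thought the hydroxyl groups on C1 and the carbonyl oxygen on C3 would take only a little off it. The step itself was expected to run uphill, since the conjugation of the starting material would be lost. The forecaster therefore expected a late transition state, with the new C1-H3 bond already fairly short and the old C3-H3 bond stretched but intact. It also guessed a figure for the barrier and for each of the two distances.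

Now to the calculation, and first to the terms of its energies: the level is ωB97M-V/def2-TZVP//B3LYP-D3(BJ)/def2-SVP in the gas phase and the energies are given in electronic energy, unless something else is named; a barrier is counted from the minimum at the reactant end of the path. The path runs in one stage, and the saddle point has a single imaginary frequency of 936i cm-1. The whole step carries a reaction energy of 11.0 kcal/mol in electronic energy between the minima at the two ends of the path at ωB97M-V/def2-TZVP//B3LYP-D3(BJ)/def2-SVP in the gas phase.

How high is the climb? It comes out as a 59.2 kcal/mol barrier in electronic energy above the minimum at the reactant end of the path at ωB97M-V/def2-TZVP//B3LYP-D3(BJ)/def2-SVP in the gas phase. The blind forecast of 66.0 kcal/mol for the barrier in electronic energy above the minimum at the reactant end of the path at ωB97M-V/def2-TZVP//B3LYP-D3(BJ)/def2-SVP in the gas phase came out 6.8 kcal/mol too high.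

Next, the hydrogen's position at the top. The departing hydrogen starts from a C3-H3 distance of 1.14 Å at the reactant end of the path, and the saddle point has a C3-H3 distance of 1.37 Å at the transition state. The forecast of 1.48 Å for C3-H3 came out 0.11 Å too long.

Then the carbon receiving it. The saddle point shows a C1-H3 distance of 1.60 Å. The forecast of 1.38 Å for C1-H3 came out 0.22 Å too short. The finished bond appears as a C1-H3 distance of 1.11 Å at the product end of the path.

Before the bonds themselves, one note on the measures used: charges are IAO charges and bond orders are Wiberg bond orders in the IAO basis, at B3LYP-D3(BJ)/def2-SVP. The migrating hydrogen at the saddle point has a C1-H3 bond order of 0.32 at the transition state and a C3-H3 bond order of 0.49. The carbon chain shows a C3-C7 bond order of 1.49 and a C1-C7 bond order of 1.06.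

What does the motion across the top look like? C1-H3 makes up 56% of the stretching of the two forming and breaking bonds in the imaginary mode, and C3-H3 makes up 44% of the stretching of the two forming and breaking bonds in the imaginary mode. The shift has a synchronicity of 0.89 at the transition state.

How far has the hydrogen transfer come at the top? C1-H3 stands at 35% of its change in bond order at the transition state, and C3-H3 stands at 44% of its change in bond order. On average the two forming and breaking bonds stand at 40% of their change in bond order. As for the place of the saddle point along the path, the blind forecast that the transition state would be late does not hold: this is an early transition state.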